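The step under examination is `[H]/N=[C:2](\[CH:9]=[O:3])[NH:1]C.C[OH:8]>>[H]/N=[C:2](/[O:8]C)[CH:9]([OH:3])[NH:1]C`. What has to be made and what has to be broken? C9-N1, O3-H8 and C2-O8 form; O8-H8 and N1-C2 break. C9-O3 drops to a single bond. Before anything is claimed, the drawing deserves a careful reading. On the left, C2 carries the imine nitrogen and N1, and C9 is an aldehyde carbon doubly bonded to O3. On the right, N1 stands on C9, the methanol oxygen O8 stands on C2, and the methanol hydrogen (the former H8) stands on O3. The nitrogen and the oxygen have each changed partners, and the hydrogen has crossed over to the former carbonyl oxygen. At the saddle point of this step the reacting atoms form a ring of six atoms.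

A sceptic asks next where that structure comes from. The saddle point and the minima on both sides were optimised at B3LYP-D3(BJ)/def2-SVP in the gas phase, and every other level here is a single point on those geometries. Three things have to be known. How high is the barrier at the geometry's own level? What does each other level give for this saddle point? How large is each shift against the geometry's own level?

Any energy needs its convention stated: barriers are counted from the separated molecules; unless something else is named they are given in electronic energy, in the gas phase, at B3LYP-D3(BJ)/def2-SVP. The geometry's own level gives a barrier in electronic energy above the separated molecules at B3LYP-D3(BJ)/def2-SVP in the gas phase that comes to 48.4 kcal/mol. On those geometries, staying with the same basis set, the calculation yields a barrier in electronic energy above the separated molecules at B3LYP/def2-SVP//B3LYP-D3(BJ)/def2-SVP in the gas phase that comes to 52.8 kcal/mol. What happens with another functional and another basis set? The calculation arrives at a barrier in electronic energy above the separated molecules at M06-2X/def2-TZVP//B3LYP-D3(BJ)/def2-SVP in the gas phase that comes to 53.8 kcal/mol. On the same geometries, the remaining entry is a barrier in electronic energy above the separated molecules at ωB97M-V/def2-TZVP//B3LYP-D3(BJ)/def2-SVP in the gas phase that comes to 54.1 kcal/mol.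

Now the differences, taken in the same order. What does the dispersion term contribute? At B3LYP-D3(BJ)/def2-SVP, in electronic energy, the D3(BJ) dispersion term lowers the barrier, counted from the separated molecules, by 4.4 kcal/mol. How large is the shift for the next level? Here, going from B3LYP-D3(BJ)/def2-SVP to M06-2X/def2-TZVP//B3LYP-D3(BJ)/def2-SVP, in electronic energy in the gas phase, raises the barrier, counted from the separated molecules, by 5.3 kcal/mol. And for the remaining level, going from B3LYP-D3(BJ)/def2-SVP to ωB97M-V/def2-TZVP//B3LYP-D3(BJ)/def2-SVP, in electronic energy in the gas phase, raises the barrier, counted from the separated molecules, by 5.7 kcal/mol.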